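How high is the barrier here? I start with the drawing.

`CCC(CC)c1cc(C)n2c1c(=O)[n:1]([CH3:5])[c:7](-[c:9]1[cH:3]cc(OC)c[c:8]1[CH3:6])[n:2]2`

I find the moving part at C9-C7. That bond joins a benzene ring carrying a methoxy group to C7 of the fused ring system.

What happens here is the passage of two joined aromatic rings through one plane.

Next to the axis, N1 bears a methyl group, N2 is bare, C8 bears a methyl group and C3 bears a hydrogen. I note those neighbours first, and I keep them in view.

The structures and energies are those of OrbMol v2, which is a neural network potential.

The forecaster began at the start of the path and placed the ring far from the plane of the fused system. On the N1 side the methyl crowded the ortho positions of the aryl ring, and the neighbouring carbonyl held that methyl in place, so it could not lean away, while on the other side the aryl methyl met only the lone pair of N2, a soft contact. Conjugation from the electron-rich methoxy ring into the electron-poor C7 pulled a little towards flatness but could not overcome the crowding. The forecaster then judged this flat form the kinder of the available passages, with the aryl methyl passing the lone pair and only H3 passing the N1 methyl. Most of the strain was placed in the H3 and H5 contact, relieved by bending at C7 and in the exocyclic bonds, with a smaller cost from the C8 methyl against N2, softened by a weak attraction between its hydrogens and the lone pair. Rotation of that methyl and regained conjugation were taken to repay a little more. The case was read as a biaryl with a methyl against a hydrogen, softened on the far side, and the forecaster committed to a modest barrier.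

Now I open the calculation. I take the shape first. The twist about C9-C7 is about 65° in the first minimum, 13° at the transition state and about 65° in the second minimum. For the twist at the start the guess was 71°, about 6° too wide.

The potential mimics ωB97M-V in def2-TZVPD.

I follow the ring through the passage. At the transition state C8 faces N2 and C3 faces N1. At the transition state the dihedral angle C8-C9-C7-N1 comes to 164°. I check the contacts next. On the edge where C8 faces N2, the closest contact at the transition state is H6···N2 at 2.44 Å. Where C3 passes N1, H3···H5 closes to 1.93 Å at the transition state. I check the axis too. In the first minimum C9-C7 is 1.49 Å, at the saddle point 1.50 Å, in the second minimum 1.49 Å. The angle C8-C9-C7 is 121° at all three points. Now I come back to my opening question.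

Gas-phase electronic energy is meant, measured from the starting form, save where noted.

My answer is a 13.5 kcal/mol barrier in electronic energy.

The path began from a single starting conformer.

For the barrier in electronic energy the forecast came to 6.5 kcal/mol, 7.0 kcal/mol too low. Alongside it I get a barrier of 16.2 kcal/mol in free energy at 298 K, low modes treated after Grimme. I finish at the far end of the path. The end lies at 0.0 kcal/mol in electronic energy against the start, which counts as level. In free energy at 298 K the end lies at -0.1 kcal/mol against the start.

The passage with C8 facing N1 was not computed.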